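`[Ni:1]([CH2:6][CH2:5]c1c(c(ccc1)Cl)/C=C/[C@@H]1C[C@H](CC(O1)=O)O)(<-[C:4]1N(C=CN1c1c(C(C)C)cccc1C(C)C)c1c(C(C)C)cccc1C(C)C)[Cl:2]`

Next to the metal sit the ligands of a nickel alkyl, and the alkyl chain runs from C6 to C5, which carries an aryl ring with a chlorine and an alkenyl chain ending in a hydroxy lactone: `[Ni:1]([CH2:6][CH2:5]c1c(c(ccc1)Cl)/C=C/[C@@H]1C[C@H](CC(O1)=O)O)(<-[C:4]1N(C=CN1c1c(C(C)C)cccc1C(C)C)c1c(C(C)C)cccc1C(C)C)[Cl:2]>>[NiH:1]<-1([Cl:2])(<-[CH:5](c2cccc(Cl)c2/C=C/[C@@H]2C[C@H](CC(O2)=O)O)=[CH2:6]1)<-[C:4]1N(c2c(C(C)C)cccc2C(C)C)C=CN1c1c(cccc1C(C)C)C(C)C`. In the starting complex Ni1 carries a bis(diisopropylphenyl) imidazolylidene carbene and chloride. An arrow shows a ligand atom that lends electrons to the metal, and neighbouring carbons with arrows are held side-on as one unit. What happens here is the loss of a beta hydrogen from a nickel alkyl to the metal. By the drawing, Ni1-H5 forms while C5-H5 breaks; C5 joins Ni1 as part of the bound alkene. At the start H5 and C5 are held by Ni1 in an agostic contact, which the drawing does not show. Behind the energies and structures stands OrbMol v2, a neural network potential. All three points were computed with paired spins, as a singlet.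

The forecaster was given the structures, the type of step, the method and a remark on the start, but no number. The forecaster read the start as primed, with the C5-H5 bond filling the vacant site on the nickel, and judged that little reorganisation was needed, H5 having only to slide from C5 to Ni1 while C5 and C6 became a side-on alkene. It took the carbene, walled by its diisopropylphenyl groups, to keep any further ligand away and to press the alkyl toward the open site. It reasoned that the strong donor opposite C6 weakened the Ni1-C6 bond and destabilised the alkyl, while chloride, a weak donor, left the developing hydride comfortable opposite it. With C5 benzylic, it took the C5-H5 bond to be weakened and the emerging alkene to gain from the aryl ring, though it thought the chlorine and the alkenyl chain on that ring twisted it, cut the benefit and perhaps added strain against the isopropyl groups. For nickel, with its short first-row bonds and a hydride less favourable than on heavier metals, it placed the end near thermoneutral or slightly uphill. From this it pictured a modestly late saddle and a small barrier from the agostic minimum, with the Ni1-H5 bond almost finished at the saddle.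

The calculation opens on the hydrogen in transit. At the outset C5-H5 reads 1.23 Å, and Ni1-C5 is 2.11 Å at the outset. Ni1-H5 is 1.61 Å at the outset, 1.44 Å at the top and 1.44 Å at the finish. The guess for Ni1-H5 in the transition structure, 1.47 Å, lay 0.03 Å too long. The saddle-point length of C5-H5 is left out, as the method fixes it less well. The carbon frame follows this motion: Ni1-C6 goes from 1.88 Å at the outset to 2.00 Å at the top, and at the outset C6-C5 is 1.47 Å, at the top 1.40 Å, at the finish 1.36 Å. The other ligands stay on the metal throughout: Ni1-C4 is 1.96 Å at the outset, 1.90 Å at the top and 1.87 Å at the finish, and Ni1-Cl2 is 2.18 Å at the outset, 2.23 Å at the top and 2.26 Å at the finish. The angle C4-Ni1-H5 is 92° at the outset, 88° at the top and 80° at the finish. On Ni1, C6 lies opposite C4 at the start and the former H5 opposite Cl2 at the end; rearranged forms were left out.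

OrbMol v2 approximates ωB97M-V/def2-TZVPD; a small network taught at that level on similar steps corrected the electronic energies. Zero-point energy is left out of the electronic energies, and a hydrogen moves in this step. Barriers are counted from the starting form, as gas-phase electronic energy, except where stated. This step has a barrier of 2.2 kcal/mol in electronic energy. The barrier comes from one starting conformer. On the barrier in electronic energy the forecaster said 6.0 kcal/mol, which is 3.8 kcal/mol too high. Over the same span the computation shows a free energy barrier of 2.2 kcal/mol at 298 K and one atmosphere (low modes after Grimme). The correction enters the electronic energy only, and the thermal terms are the potential's own. End minus start is -0.3 kcal/mol in electronic energy, too little to call one the lower. In free energy at 298 K the end lies at 0.3 kcal/mol against the start. One barrier of the step, forward or back, is near the error of the method. Just this step of the cycle was computed.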